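The bonds that have to be made and broken are read from the drawn step, with labels on the reacting atoms: `CCC[C@@H:5](C)[C:6](=O)[N:1]=[N+:8]=[N-:3]>>CCC[C@@H:5](C)[N:1]=[C:6]=O.[N:8]#[N:3]`. The step drawn here, read from left to right, is a Curtius rearrangement. On the left stands one molecule, the acyl azide `CCC[C@@H:5](C)[C:6](=O)[N:1]=[N+:8]=[N-:3]`. Its carbonyl carbon C6 is joined to C5 of a secondary alkyl group and, by a single bond, to N1, the end of a chain of three nitrogen atoms, N1, N8 and N3. N1-N8 and N8-N3 are both drawn as double bonds, with a formal positive charge on N8 and a formal negative charge on N3. On the right stand two molecules: the isocyanate `CCC[C@@H:5](C)[N:1]=[C:6]=O` and dinitrogen, `[N:8]#[N:3]`, which is built from N8 and N3 and carries no formal charge. The new bond is C5-N1, which puts the alkyl group on nitrogen. C5-C6 breaks, and N1-N8 breaks, which separates N8 and N3 from the rest of the molecule. C6-N1 rises to a double bond, and N8-N3 rises to a triple bond. C5 is a stereocentre carrying a hydrogen, a methyl group and a propyl group, and the drawing gives it the same handedness on both sides, with N1 in the position held by C6. Both reaction energies are differences between the separate, relaxed molecules of the two sides, product side less reactant side; everything here is at B3LYP-D3(BJ)/def2-SVP in the gas phase, the geometries and harmonic frequencies too; in this class one molecule becomes two; 298.15 K, every species an ideal gas at 1 atm. In electronic energy the reaction energy is -45.0 kcal/mol, in free energy -57.7 kcal/mol: this step's correction comes to -12.7 kcal/mol. One molecule ends as two, so vibration has turned into free motion: the entropy term alone comes to -11.1 kcal/mol; the rest of the correction, -1.6 kcal/mol, is zero-point energy and thermal enthalpy. Across all classes, over 8,144 computed steps in which one molecule becomes two (none larger than 24 non-hydrogen atoms), around a median of -15.1 kcal/mol, four in five of the corrections lie from -17.1 kcal/mol to -13.3 kcal/mol; for a similar step of a class not counted here: take 15.1 kcal/mol off its electronic reaction energy; margin 2.0 kcal/mol. The margin is too narrow for some kinds of splitting, though, which take off about 18 kcal/mol. In this one class 224 steps are counted: median correction -12.7 kcal/mol, four fifths of them between -13.3 kcal/mol and -12.0 kcal/mol; this step's own correction lies inside that range. To estimate the reaction energy in free energy of a further step of this class, take 12.7 kcal/mol off its electronic reaction energy and allow 0.7 kcal/mol, as far as that range reaches from the median; it is the correction's spread that the margin measures: how accurate the reaction energy is at this level is another matter. On this step, by the count of molecules alone, -45.0 kcal/mol less 15.1 kcal/mol gives -60.1 kcal/mol, 2.4 kcal/mol from the computed -57.7 kcal/mol: outside the count's margin of 2.0 kcal/mol. The class's rule on this step: -45.0 kcal/mol less 12.7 kcal/mol gives -57.7 kcal/mol, which is the computed value to the tenth; the nearer estimate is the class's. With the geometries unchanged, a better level, ωB97M-V/def2-TZVP, gives this step an electronic reaction energy of -53.8 kcal/mol.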